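`CC[C:8]#[N+:6][CH2-:7].C=CC[CH:5]=[CH2:2]`

Two bonds have to be made in this step, C8-C2 and C7-C5, and you can find both of them in the labelled reaction: `CC[C:8]#[N+:6][CH2-:7].C=CC[CH:5]=[CH2:2]>>C=CC[C@@H:5]1[CH2:7][N:6]=[C:8](CC)[CH2:2]1`. The step drawn here, read from left to right, is a 1,3-dipolar cycloaddition of a nitrile ylide to an alkene.

Let us read the left side together. In the nitrile ylide, C8 carries the ethyl group and a triple bond to N6; N6 holds the positive formal charge and is also joined to C7, a methylene end with the negative formal charge. In the alkene partner, C2 is the terminal methylene end of a double bond, C5 is the other carbon of that double bond, and C5 carries a side chain with a second double bond.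

Now look to the right. C2 is bonded to C8, C5 is bonded to C7, C2-C5 drops to a single bond, and N6-C8 drops from a triple to a double bond. The drawn product holds a five-membered ring. Its formal charges are gone: you see a neutral ring with a nitrogen in it, the ethyl group still on C8 and the side chain still on C5.

That is what the drawing can tell you. The rest has to come from the calculation, and you need two conventions for it. For the energies, note this: what follows is electronic energy at B3LYP-D3(BJ)/def2-SVP in the gas phase, with each barrier counted from the complex of the two partners, wherever nothing else is named. For the bonds, by bond order is meant the Wiberg bond order in the IAO basis.

Now follow the path from the reactant end. Keep your eye on C8-C2 and C7-C5: at 25% of the stretch of the path in which the bonds change, the electronic energy at B3LYP-D3(BJ)/def2-SVP in the gas phase is 6.7 kcal/mol above the complex of the two partners, with C8-C2 at 2.60 Å (bond order 0.11), C7-C5 at 2.78 Å (0.10).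

Where does the transition state lie? The transition state comes at 42% of the stretch of the path in which the bonds change. How far have the forming bonds come by that point? The two forming bonds have made 24% of their change in bond order at the transition state, on average: by that measure (under 40% early, over 60% late) it is early; where it lies on the way, in per cent of the stretch, is another measure. The path has a single stage.

How high is the pass you have to cross? The calculation finds a barrier that comes to 8.3 kcal/mol above the complex of the two partners, in electronic energy at B3LYP-D3(BJ)/def2-SVP in the gas phase. Right beside it stands a barrier that comes to 10.0 kcal/mol above the complex of the two partners, in electronic energy at ωB97M-V/def2-TZVP//B3LYP-D3(BJ)/def2-SVP in the gas phase.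

Cross the pass now, and look at C8 and C2 and at C7 and C5 again: at 97% of the stretch of the path in which the bonds change, the electronic energy at B3LYP-D3(BJ)/def2-SVP in the gas phase is 44.2 kcal/mol below the complex of the two partners, with C8-C2 at 1.77 Å (bond order 0.91), C7-C5 at 1.68 Å (0.93). One caution: the path goes on beyond the point at 97% of that stretch: the energy there is still 23.4 kcal/mol above the minimum at the product end of the path. For the whole step you have a reaction energy of -67.6 kcal/mol between the minima at the two ends of the path, in electronic energy at B3LYP-D3(BJ)/def2-SVP in the gas phase. With the geometries unchanged, a better level, ωB97M-V/def2-TZVP, gives this step a reaction energy of -74.9 kcal/mol.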